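Begin with me at the reactant end of the path, where every bond still stands as drawn. Here is the step, with labels on the reacting atoms: `C/[N+:6]([O-:1])=[CH:3]/c1cccs1.[CH2:4]=[CH2:5]>>C[N:6]1[O:1][CH2:5][CH2:4][C@@H:3]1c1cccs1`. The step drawn here, read from left to right, is a 1,3-dipolar cycloaddition of a nitrone to an alkene.

Look at the left side. In the nitrone, N6 carries a methyl group and a formal positive charge, O1 is bonded to N6 and carries a formal negative charge, and a double bond joins N6 to C3. C3 bears one hydrogen and the thiophene ring, attached through the ring carbon next to sulfur. The alkene consists of C4 and C5, two methylene ends joined by a double bond.

Now look at the right side. The product holds a five-membered ring. Walk round it with your finger and you pass N6, O1, C5, C4 and C3, and then you are back at N6. Count what has to happen: two bonds form, C3-C4 and O1-C5. In the drawing, C3-N6 drops to a single bond, and C4-C5 drops to a single bond. The formal charges are gone from N6 and O1, the methyl group stays on N6, and the thiophene ring stays on C3, which has become a stereocentre.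

That is all the drawing can tell you. For the rest you need the calculation, and you need to know how to read it. What follows is electronic energy at B3LYP-D3(BJ)/def2-SVP in the gas phase, with each barrier counted from the complex of the two partners, wherever nothing else is named. By bond order is meant the Wiberg bond order in the IAO basis, by charge the IAO charge.

Keep your eye on the two new bonds. What do C3-C4 and O1-C5 measure on the way up? 49% of the way along the stretch of the path in which the bonds change, the electronic energy at B3LYP-D3(BJ)/def2-SVP in the gas phase lies 18.7 kcal/mol above the complex of the two partners; C3-C4 measures 2.19 Å (bond order 0.36), O1-C5 measures 2.09 Å (0.35).

Where does the transition state lie? 53% of the stretch of the path in which the bonds change lies before the transition state.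

How high is the climb? The calculation gives an 18.8 kcal/mol barrier at B3LYP-D3(BJ)/def2-SVP in the gas phase, in electronic energy, above the complex of the two partners. Beside it stands a 20.6 kcal/mol barrier at ωB97M-V/def2-TZVP//B3LYP-D3(BJ)/def2-SVP in the gas phase, in electronic energy, above the complex of the two partners.

How far have the bond changes come at the transition state? Judged by how far the bond changes have come at the transition state, 43% on average (under 40% early, over 60% late), the transition state is central; the per cent of the stretch says where it lies on the way, which is another measure. Note this too, for the path as a whole: the path has a single stage.

Now walk on toward the right side of the equation. And what do C3-C4 and O1-C5 measure further along? 77% of the way along the stretch of the path in which the bonds change, the electronic energy at B3LYP-D3(BJ)/def2-SVP in the gas phase lies 9.7 kcal/mol above the complex of the two partners; C3-C4 measures 1.85 Å (bond order 0.76), O1-C5 measures 1.83 Å (0.69).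

From the point at 77% of that stretch the energy has 23.9 kcal/mol yet to fall to the minimum at the product end of the path. The calculation finds a reaction energy of -14.2 kcal/mol at B3LYP-D3(BJ)/def2-SVP in the gas phase, in electronic energy, between the minima at the two ends of the path.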